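Two bonds have to be made in this step, and none has to be broken outright. The alkene `O[CH:9]=[CH2:2]` meets `[CH-:8]=[N+:5]=[CH2:6]`, and the drawn product is `O[CH:9]1[CH:8]=[N:5][CH2:6][CH2:2]1`. C9-C8 forms between the carbon that carries the hydroxyl group and the carbon with the formal negative charge. C6-C2 forms between the two methylene ends. C9-C2 drops to a single bond. C6-N5 drops to a single bond as well. C8 and N5 remain doubly bonded to each other as drawn, and both are formally neutral in the product, whose five-membered ring contains C9, C8, N5, C6 and C2.

The saddle point of this step and the minima on both sides were optimised at B3LYP-D3(BJ)/def2-SVP. Every other level discussed here is a single point on those structures. The scope of the comparison is narrow: one saddle point, one set of structures, four levels. Which of the four is right stays open in this discussion.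

How high is the barrier at the level of the geometry? What do the other levels give for the same saddle point, and how far does each number stand from the first? Unless something else is named, an energy here is an electronic energy at B3LYP-D3(BJ)/def2-SVP in the gas phase, and a barrier is counted from the separated molecules. For the step as optimised, the calculation finds a barrier of 8.8 kcal/mol in electronic energy above the separated molecules at B3LYP-D3(BJ)/def2-SVP in the gas phase.

The first single point, on the same functional family, yields a barrier of 13.6 kcal/mol in electronic energy above the separated molecules at B3LYP/def2-SVP//B3LYP-D3(BJ)/def2-SVP in the gas phase. What, then, is the share of the dispersion term? At B3LYP-D3(BJ)/def2-SVP, in electronic energy, the D3(BJ) dispersion term lowers the barrier, counted from the separated molecules, by 4.8 kcal/mol.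

The remaining two levels differ from the geometry's own level in functional and in basis set. The next single point arrives at a barrier of 11.2 kcal/mol in electronic energy above the separated molecules at M06-2X/def2-TZVP//B3LYP-D3(BJ)/def2-SVP in the gas phase. In electronic energy in the gas phase, the change from B3LYP-D3(BJ)/def2-SVP to M06-2X/def2-TZVP//B3LYP-D3(BJ)/def2-SVP raises the barrier, counted from the separated molecules, by 2.4 kcal/mol. The last single point returns a barrier of 10.9 kcal/mol in electronic energy above the separated molecules at ωB97M-V/def2-TZVP//B3LYP-D3(BJ)/def2-SVP in the gas phase. In electronic energy in the gas phase, the change from B3LYP-D3(BJ)/def2-SVP to ωB97M-V/def2-TZVP//B3LYP-D3(BJ)/def2-SVP raises the barrier, counted from the separated molecules, by 2.1 kcal/mol.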